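`Brc1ccc([N+:6](=[CH2:4])[CH-:9]/[CH:7]=[CH:3]\[CH3:5])cc1`

A para-bromophenyl group sits on N6 in the step `Brc1ccc([N+:6](=[CH2:4])[CH-:9]/[CH:7]=[CH:3]\[CH3:5])cc1>>Brc1ccc([N:6]([CH3:4])/[CH:9]=[CH:7]\[CH:3]=[CH2:5])cc1`. The step drawn here, read from left to right, is a [1,6] shift of hydrogen from a methyl group, cis to the dipole on the far carbon of the vinyl group, to the methylene end of a vinyl azomethine ylide, giving an N-methyl-1-aminodiene. N6 bears a formal positive charge and three partners: that aryl ring, the methylene carbon C4 through a double bond, and C9 through a single bond. C9 bears the formal negative charge and one hydrogen, and it is joined to C7. C7 is double-bonded to C3, and C3 carries the methyl carbon C5, which holds H5 among its three hydrogens. C4 bears two hydrogens and no other carbon. In the step, H5-C5 breaks and H5-C4 forms. In the product, C4 is a methyl group on a neutral N6, and N6-C4 drops to a single bond. C7-C9 rises to a double bond, C5-C3 rises to a double bond, and C3-C7 drops to a single bond. The new diene runs from C9 to C5, with C9 attached to N6 and C5 as its methylene end. Both barriers are electronic energies in the gas phase, counted from the reactant at its lowest located minimum, on geometries from B3LYP-D3(BJ)/def2-SVP. Between M06-2X/def2-TZVP and ωB97M-V/def2-TZVP this step's barrier moves by -0.4 kcal/mol: from 7.8 kcal/mol to 7.4 kcal/mol. The 127 steps of its class computed alike show -0.6 kcal/mol in the median for that change, eight of ten between -1.2 kcal/mol and 0.0 kcal/mol: this step lies inside that span. On a next step computed alike the M06-2X/def2-TZVP barrier and the class's median together estimate the barrier that ωB97M-V/def2-TZVP would give, allowance 0.6 kcal/mol: among the steps counted the allowance covered eight of ten or more. With no median added, this step's two barriers, 7.8 kcal/mol and 7.4 kcal/mol, are 0.4 kcal/mol apart; adding the median gives 7.2 kcal/mol and leaves 0.2 kcal/mol: within the allowance. This step is one of the 127 steps counted.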